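As drawn, the reactant `C[C:9](=[O:3])[C@H:8](c1ccncc1)[SiH3:2]` is a ketone: its carbonyl carbon C9 bears a methyl group and the doubly bonded O3, and the neighbouring carbon C8 bears one hydrogen, a silyl group, whose silicon atom is Si2, and a pyridine ring, joined through the ring carbon opposite the nitrogen. The product `C/[C:9]([O:3][SiH3:2])=[CH:8]/c1ccncc1` is a silyl enol ether, and the two molecules are neutral isomers. The step drawn here, read from left to right, is a 1,3-shift of a silyl group from carbon to oxygen.

In the reactant, C8 carries four different substituents and is a stereocentre with a defined configuration. On the product side, Si2-O3 forms, and O3 links C9 to the silyl group. Si2-C8 breaks, which leaves C8 with the hydrogen, the pyridine ring and C9 as its three substituents, and the stereocentre of the reactant is gone. C8-C9 rises to a double bond, and C9-O3 drops to a single bond. C9 now bears the methyl group and O3 beside its double bond to C8. That double bond is drawn with a defined geometry, in which the methyl group on C9 and the pyridine ring on C8 stand trans to each other.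

A reaction energy is the difference between the reactant and the product, each at its lowest located minimum; only the level of the energy changes: the geometries are those of B3LYP-D3(BJ)/def2-SVP; electronic energies in the gas phase are used throughout. For this step the calculation gives a reaction energy of -9.1 kcal/mol at B3LYP-D3(BJ)/def2-SVP and of -12.5 kcal/mol at B3LYP-D3(BJ)/def2-TZVP, a shift of -3.4 kcal/mol. Within the class, over 203 counted steps, the shift has a median of -2.5 kcal/mol, eight of ten from -3.3 kcal/mol to -1.8 kcal/mol; this step, one of those counted, lies under that span. On a further step of the class, take 2.5 kcal/mol off the value at B3LYP-D3(BJ)/def2-SVP, and the result estimates its reaction energy at B3LYP-D3(BJ)/def2-TZVP, usually to within 0.8 kcal/mol, as far as that span reaches from the median; what the margin covers is the shift's spread among the counted steps, not the error of either level. On this step: -9.1 kcal/mol less 2.5 kcal/mol gives -11.6 kcal/mol; the value computed at B3LYP-D3(BJ)/def2-TZVP is -12.5 kcal/mol, 0.9 kcal/mol away, outside the margin.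

How often such an estimate holds was counted on some computed cases of the class; for further cases it may hold less often.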